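`CC[S:4]([CH2:3][CH3:7])=[N:9]C(=O)c1ccccc1F`

Notes to self, straight off the drawing. S4 carries two ethyl groups and a double bond to N9, and N9 carries an acyl group, a benzoyl with fluorine on the ring carbon next to the one bearing the carbonyl: `CC[S:4]([CH2:3][CH3:7])=[N:9]C(=O)c1ccccc1F>>[CH2:7]=[CH2:3].CC[S:4][NH:9]C(=O)c1ccccc1F`.

The step drawn here, read from left to right, is a syn elimination of a sulfilimine over five centres, the nitrogen taking the beta hydrogen, giving an alkene and a sulfenamide.

Left side: one molecule, the sulfilimine. S4 has three partners there: C3, N9 and the carbon of the unlabelled ethyl group. The labelled ethyl group is the one that reacts: C3 is its methylene carbon, bonded to S4, and C7 is its methyl carbon, bearing H7 and two further hydrogens. The carbonyl carbon sits directly on N9.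

Right side: two separate molecules. One is ethene, made of C7 and C3, each with two hydrogens. The other is the sulfenamide, where S4 has two partners, the unlabelled ethyl group and N9, and N9 has three: S4, the former H7 and the carbonyl carbon.

Bonds, then. New on the product side is H7-N9: H7 passes from C7 to N9. Gone are H7-C7 and C3-S4. C7-C3, drawn single on the left, rises to a double bond on the right. The bond between sulfur and nitrogen is drawn double on the left and single on the right. No formal charge is drawn on any atom on either side.

The geometries come from B3LYP-D3(BJ)/def2-SVP and stay the same at both levels; all energies are electronic energies in the gas phase; a reaction energy is the difference between the separate, relaxed molecules of the two sides.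

At B3LYP/def2-SVP this step's reaction energy is -7.6 kcal/mol; at B3LYP-D3(BJ)/def2-SVP it is -1.8 kcal/mol; that is a shift of +5.8 kcal/mol.

Within the class, over 95 counted steps, the shift has a median of +6.2 kcal/mol, eight of ten from +5.5 kcal/mol to +9.0 kcal/mol; this step is among those counted and lies inside that span.

For a further step of this class, add 6.2 kcal/mol to its reaction energy at B3LYP/def2-SVP to estimate the one at B3LYP-D3(BJ)/def2-SVP, allowing 2.8 kcal/mol, as far as that span reaches from the median; that margin is on the change of level alone.

Worked on this step, -7.6 kcal/mol plus 6.2 kcal/mol makes -1.4 kcal/mol, where B3LYP-D3(BJ)/def2-SVP gives -1.8 kcal/mol, a gap of 0.4 kcal/mol, inside the margin; the rule aside, 5.8 kcal/mol separates the value at B3LYP/def2-SVP from the value at B3LYP-D3(BJ)/def2-SVP. On the same geometries the more reliable ωB97M-V/def2-TZVP gives this step a reaction energy of +2.8 kcal/mol. In electronic energy the step is therefore uphill, not downhill.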